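The question is how high the barrier of the step `N#CC[N:5]=[N+:7]=[N-:6].CCC[C:4]1=[CH:3]CCC1>>CCC[C@@:4]12CCC[C@@H:3]1[N:6]=[N:7][N:5]2CC#N` stands and what its transition state looks like. The forecaster saw the structures, the bonds that change, the level and the medium; it saw no number of the calculation.

As drawn, from left to right, this step is a 1,3-dipolar cycloaddition of an azide to an alkene. Partner A is `N#CC[N:5]=[N+:7]=[N-:6]`, which bears N5, N6 and N7, and partner B is `CCC[C:4]1=[CH:3]CCC1`, which bears C3 and C4. In partner A, N5 carries the cyanomethyl group, N6 is the terminal nitrogen and N7 stands between them. In partner B, C3 and C4 are the two carbons of the ring double bond, C4 also carries the propyl chain, and C3 carries a hydrogen. The ring as drawn has five members. N5-C4 and N6-C3 are the two bonds that form.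

The forecaster reasoned that the cyanomethyl group would lower the frontier orbitals of the azide only slightly. It reasoned that the propyl group and the ring would make the alkene only modestly electron rich. It concluded that the two partners would be weakly matched. The forecaster thought that the new bond at C4 would be the costly one because the propyl chain, the ring methylene and the cyanomethyl group would all press on it. It reasoned that this cost should push the barrier up. The forecaster expected the same cost to keep N5-C4 the longer of the two partial bonds at the transition state, and it expected N6-C3 at the less substituted C3 to be the shorter. The forecaster judged that both partial bonds would still be long and that the ring carbons would be only partly pyramidalized. It concluded that the transition state should be central.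

Now to what the calculation gives. In the calculation, the path runs in one stage. For the energies, unless something else is named, barriers are counted from the complex of the two partners and given in electronic energy, in the gas phase, at ωB97X-D/def2-TZVP//B3LYP-D3(BJ)/def2-SVP. On the geometries optimised at B3LYP-D3(BJ)/def2-SVP, the saddle point's and those of the minima on both sides, the barrier in electronic energy above the complex of the two partners in the gas phase comes to 16.2 kcal/mol at B3LYP-D3(BJ)/def2-SVP, 14.8 kcal/mol at B3LYP-D3(BJ)/6-31G(d), 21.3 kcal/mol at ωB97M-V/def2-TZVP, 20.4 kcal/mol at ωB97X-D/6-311+G(d,p) and 23.0 kcal/mol at ωB97X-D/def2-TZVP. The blind forecast of 27.0 kcal/mol for the barrier in electronic energy above the complex of the two partners at ωB97X-D/def2-TZVP//B3LYP-D3(BJ)/def2-SVP in the gas phase lies 4.0 kcal/mol over the calculated value. The step as a whole comes out at a reaction energy that comes to -28.1 kcal/mol between the minima at the two ends of the path, in electronic energy at ωB97X-D/def2-TZVP//B3LYP-D3(BJ)/def2-SVP in the gas phase.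

The height of the saddle point can also be split into the cost of bending each partner and the energy the two bent partners share. The 21.4 kcal/mol of electronic energy to distort partner A, the 7.5 kcal/mol of electronic energy to distort partner B and the electronic interaction energy of -19.2 kcal/mol between them add up to the barrier of 9.7 kcal/mol in electronic energy above the separated molecules at B3LYP-D3(BJ)/def2-SVP in the gas phase. One caution: in a basis of this size each partner borrows the other's basis functions once the two are close, which lowers the complex and the transition state by a few kcal/mol against the separated molecules (basis-set superposition).

For what comes next, charges are IAO charges and bond orders are Wiberg bond orders in the IAO basis, at B3LYP-D3(BJ)/def2-SVP. Between the partners, partner A has taken up 0.15 e of charge at the transition state, and partner B has given up 0.15 e of charge at the transition state.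

Next comes the geometry of the saddle point. The optimised structure has N5-C4 at 2.27 Å at the transition state. The forecast of 2.35 Å for N5-C4 is 0.08 Å longer than the calculated value and counts as a hit. The other new contact appears as N6-C3 at 2.13 Å. The forecast of 2.10 Å for N6-C3 is 0.03 Å shorter than the calculated value and counts as a hit. The product closes the ring with N5-C4 at 1.48 Å at the product end of the path and N6-C3 at 1.48 Å.

How far have the bonds come at the saddle point? The two new contacts carry a bond order of 0.25 for N5-C4 at the transition state and a bond order of 0.35 for N6-C3. Inside the azide and the alkene, the same structure has a bond order of 1.39 for N5-N7, a bond order of 2.09 for N7-N6 and a bond order of 1.50 for C4-C3. N5-C4 stands at 27% of its change in bond order, and N6-C3 stands at 36% of its change in bond order. On average the two forming bonds stand at 31% of their change in bond order. The blind forecast that the transition state would be central does not hold: this is an early transition state.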